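`CC(C)(C1CC1)[C:8]#[CH:1].C[BH:9]C`

Start with what sits around the reacting atoms. The alkyne has a bare terminal carbon, C1, with one hydrogen on it. The inner alkyne carbon, C8, is joined to a quaternary carbon, and that carbon bears two methyl groups and a cyclopropyl ring, a ring of three carbons. The other partner has boron, B9, with two methyl groups and one hydrogen, H9. The step as drawn is `CC(C)(C1CC1)[C:8]#[CH:1].C[BH:9]C>>CC(C)(C1CC1)[C:8](=[CH2:1])[B:9](C)C`.

As drawn, from left to right, this step is a hydroboration of an alkyne by a free monomeric borane, boron and hydrogen adding to one side over four centres.

Reading the labels, boron ends up on the inner carbon C8 and H9 ends up on the terminal carbon C1. Two bonds form, C8-B9 and C1-H9, and one breaks, B9-H9. C8 and C1 are triple-bonded on the left and double-bonded on the right.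

From these structures, the forecaster pictured boron taking hold at C8 while the transfer of H9 lagged. The forecaster reasoned that B9-H9 should change before C1-H9, since it would have to lengthen as H9 moved across. The forecaster expected a single stage through one transition state, with no intermediate. The forecaster reasoned that making two sigma bonds from a pi bond would pull the transition state toward the reactant side, so it judged the transition state early. The forecaster expected the quaternary carbon next to C8 to raise the barrier somewhat, and it thought that the electrophilic three-coordinate boron would offset part of that.

For the energies, barriers are counted from the complex of the two partners; unless something else is named they are given in electronic energy, in the gas phase, at B3LYP-D3(BJ)/def2-SVP. Charges are IAO charges and bond orders are Wiberg bond orders in the IAO basis.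

Watch C8-B9 and B9-H9 here: 2% into the stretch of the path in which the bonds change, the electronic energy at B3LYP-D3(BJ)/def2-SVP in the gas phase stands at 4.3 kcal/mol above the complex of the two partners; C8-B9 is 2.46 Å long (bond order 0.15), C1-H9 is 2.38 Å long (0.01), B9-H9 is 1.22 Å long (0.94).

Where does the transition state lie? The transition state comes at 40% of the stretch of the path in which the bonds change. The blind forecast that the transition state would be early holds: judged by how far the bond changes have come at the transition state, 21% on average (under 40% early, over 60% late), the transition state is early; the per cent of the stretch says where it lies on the way, which is another measure.

How high is the climb to that point? The calculation gives a 7.5 kcal/mol barrier in electronic energy above the complex of the two partners at ωB97M-V/def2-TZVP//B3LYP-D3(BJ)/def2-SVP in the gas phase. Beside it stands a 7.3 kcal/mol barrier in electronic energy above the complex of the two partners at B3LYP-D3(BJ)/def2-SVP in the gas phase. The blind forecast of 9.0 kcal/mol for the barrier in electronic energy above the complex of the two partners at B3LYP-D3(BJ)/def2-SVP in the gas phase was 1.7 kcal/mol too high, which counts as a hit.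

What about C8-B9 at that point? At the transition state, C1-H9 is less advanced than C8-B9, and at the transition state, B9-H9 is less advanced than C8-B9.

How far along the stretch does each bond reach the midpoint of its change? C8-B9 reaches half of its change at 47% of the stretch of the path in which the bonds change, B9-H9 reaches half of its change at 63% of that stretch, and C1-H9 reaches half of its change at 65% of that stretch. As to the sequence, the blind forecast that B9-H9 would change before C1-H9 along the path stays open: the calculation does not settle it.

Now turn to C1-H9 and B9-H9: 97% into the stretch of the path in which the bonds change, the electronic energy at B3LYP-D3(BJ)/def2-SVP in the gas phase stands at 25.7 kcal/mol below the complex of the two partners; C8-B9 is 1.56 Å long (bond order 0.94), C1-H9 is 1.11 Å long (0.89), B9-H9 is 2.02 Å long (0.06).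

The point at 97% of that stretch is not the path's end: its energy stands 15.0 kcal/mol above the minimum at the product end of the path. The step has a reaction energy in electronic energy between the minima at the two ends of the path at B3LYP-D3(BJ)/def2-SVP in the gas phase that comes to -40.7 kcal/mol. The blind forecast that the path would run in one stage holds: the path has a single stage.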